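What did the forecaster have to go on? It had the drawn structures, the list of bonds that change, and the name of the method. It had no energy, no length and no bond order. The reactant is `CC1(O)O[C:5](C)(O)[C:9]1(C)[OH:3]`, a ring of four atoms: one oxygen and three carbons, each carbon bearing a methyl group and a hydroxyl group. The product is `CC(O)(O[CH:5](C)O)[C:9](C)=[O:3]`, an open chain. Reading one against the other, O3-H3 breaks, C5-C9 breaks, and C5-H3 forms. H3 leaves the hydroxyl oxygen on C9 and ends on the neighbouring carbon C5, while C9 is drawn with a carbonyl group in the product.

How did the forecast get from there to numbers? The forecaster reasoned that H3, O3, C9 and C5 would have to close a tight four-centre arrangement. It reasoned that a hydrogen passed across such an arrangement should overlap poorly with both partners, so the barrier should be large. The forecaster thought that opening the small ring would give some of the cost back. It thought that the two oxygens on C5 should make that carbon ready to take up the hydrogen. The forecaster judged that the penalty of the four-centre shift would still outweigh these aids. For the geometry, the forecaster pictured the hydrogen roughly midway between O3 and C5. It argued that a bond from hydrogen to carbon should be longer than one to oxygen, so C5-H3 was expected to be the longer of the two distances. With the hydrogen near its midpoint, the forecaster concluded that the transition state would be central.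

Which lengths have to be known at the start? At the outset the optimised structure has O3-H3 measuring 0.97 Å at the reactant end of the path and C5-C9 measuring 1.57 Å. Where is the hydrogen at the saddle point? The reacting atoms form a ring of four atoms there, and on the oxygen side the geometry shows O3-H3 measuring 1.32 Å at the transition state. The forecast of 1.25 Å for O3-H3 is 0.07 Å shorter than the calculated value and counts as a hit. The carbon side is the other thing to know, and here one finds C5-H3 measuring 1.56 Å. On that distance, the forecast of 1.35 Å for C5-H3 is 0.21 Å shorter than the calculated value. The ring bond that opens appears with C5-C9 measuring 2.00 Å. The motion along the path at this point carries a single imaginary frequency of 1927i cm-1.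

How far has each bond come? A convention is needed for that question: the bond orders are of Wiberg's kind, in the IAO basis and the charges are IAO charges, at B3LYP-D3(BJ)/def2-SVP. By that count, O3-H3 has made 71% of its change in bond order at the transition state, and C5-C9 has made 56% of its change in bond order. For the new bond, C5-H3 has made 18% of its change in bond order. Over all of them, the three forming and breaking bonds have made 48% of their change in bond order on average. As to where the saddle point lies on the way, the blind forecast that the transition state would be central holds: this is a central transition state.

How high is it? Before any energy, the convention: energies are given in electronic energy at ωB97M-V/def2-TZVP//B3LYP-D3(BJ)/def2-SVP in the gas phase, unless something else is named, and a barrier is counted from the minimum at the reactant end of the path. The two ends of the path are separated by a -3.1 kcal/mol reaction energy in electronic energy between the minima at the two ends of the path at ωB97M-V/def2-TZVP//B3LYP-D3(BJ)/def2-SVP in the gas phase. The climb to the saddle point is a barrier in electronic energy above the minimum at the reactant end of the path at ωB97M-V/def2-TZVP//B3LYP-D3(BJ)/def2-SVP in the gas phase that comes to 79.8 kcal/mol. Set against this value, the blind forecast of 52.0 kcal/mol for the barrier in electronic energy above the minimum at the reactant end of the path at ωB97M-V/def2-TZVP//B3LYP-D3(BJ)/def2-SVP in the gas phase lies 27.8 kcal/mol under the calculated value.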